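At the reactant end of the path, before any bond has started to change, the whole step stands as drawn: `COC(=O)[C:4]1=[C:2](Cl)[O:10][C:5](=[O:1])[C:3]1=[O:6]>>COC(=O)[C:4]([C:2](Cl)=[O:10])=[C:3]=[O:6].[C-:5]#[O+:1]`. The step drawn here, read from left to right, is a loss of carbon monoxide from a furan-2,3-dione to an alpha-oxoketene.

What is the reactant? It contains one five-membered ring with one oxygen atom in it. Going round that ring, one meets C4, C2, O10, C5 and C3, and C3 is bonded back to C4. C4 and C2 are joined by a double bond. C5 carries O1 as a carbonyl oxygen, and C3 carries O6 in the same way, so two carbonyl carbons are bonded directly to each other.

Which groups sit on the reacting atoms? C2 bears a chlorine atom. C4 bears a methyl ester group, attached through the ester's carbonyl carbon. O10 bears nothing outside the ring and links C2 to C5. C3 and C5 bear nothing beyond their oxygens, and no ring atom carries a hydrogen.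

What stands at the other end? There are two molecules. One is `[C-:5]#[O+:1]`, carbon monoxide, built from C5 and O1, with a formal negative charge on C5 and a formal positive charge on O1. The other is the open chain `COC(=O)[C:4]([C:2](Cl)=[O:10])=[C:3]=[O:6]`. Its centre is C4, which is bonded to the ester carbon, to C2 and to C3. C3 belongs to the ketene unit, with double bonds to C4 and to O6. C2 still bears the chlorine atom and now has O10 as its carbonyl oxygen.

Which bonds break? O10-C5 breaks, and C5-C3 breaks. Both are ring bonds at C5, so the ring opens and C5 departs with O1. No bond forms between atoms that were apart in the reactant.

What becomes of the bonds that remain? O10-C2 rises to a double bond. C3-C4 rises to a double bond. C4-C2 drops to a single bond. C5-O1 rises to a triple bond. The bond between C3 and O6 is drawn double on both sides.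

Counted from the minimum at the reactant end of the path, the energies are electronic, at B3LYP-D3(BJ)/def2-SVP in the gas phase; how far a bond has come is measured by the share made of its change in Wiberg bond order from end to end of the path. The step has a barrier of 20.8 kcal/mol and a reaction energy of +5.7 kcal/mol. At the saddle point O10-C5 measures 2.10 Å (bond order 0.21) and C5-C3 measures 2.00 Å (bond order 0.41).

The 158 steps of its class, computed alike, have a median of 69% for how far the two breaking bonds have come at the saddle point, and eight of ten lie between 65% and 74%; here it is 65% on the mean: this step lies at the lower edge of that span, within a point of its end. Halved at the median of their reaction energies, +18.8 kcal/mol, these steps show a median of 67% at the saddle points of the less uphill half and of 72% in the other half: in this class the bonds have come less far at the saddle points of the less uphill steps; this step is of the less uphill half. Its class beside two others computed alike, in the order of their median reaction energies; each gives that median and the median of how far the bonds have come at the saddle points: 222 steps of the kind a diimide reduction of an alkene: -71.4 kcal/mol, 21%; 434 steps of the kind a 1,3-dipolar cycloaddition of an azide to an alkene: -21.0 kcal/mol, 35%; this step's own class, 158 steps: +18.8 kcal/mol, 69%.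

In 78 of every 100 steps of this step's class the bond that stands in O10-C5's place is further along at the saddle point than the one in C5-C3's, in 0 the other way round; in 22 the two are level or no call can be made; in this step O10-C5 is the further along. Within 5 points of the median of this step's class: there lie eight of ten or more of its steps, and so much a next step of the class has to allow for; less far the less uphill that next step is.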